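`COC[C:8](=[O:10])[CH:2]=[C:5]=[O:3].C[C:6]#[CH:1]`

Straight off the drawing: a methoxymethyl group sits on C8, the carbonyl carbon next to the ketene unit, and C2, between C8 and C5, carries one hydrogen. On the alkyne, C6 carries a methyl group and C1 carries one hydrogen. The step as drawn: `COC[C:8](=[O:10])[CH:2]=[C:5]=[O:3].C[C:6]#[CH:1]>>COC[c:8]1[o:10][c:6](C)[cH:1][c:5](=[O:3])[cH:2]1`. The step drawn here, read from left to right, is a [4+2] cycloaddition of an alpha-oxoketene with an alkyne to a 4H-pyran-4-one. The left side has two molecules. One is `COC[C:8](=[O:10])[CH:2]=[C:5]=[O:3]`, where O3, C5 and C2 make up the ketene, with C5 double-bonded to both neighbours, and O10 is the ketone oxygen on C8. The other is `[CH:1]#[C:6]C`, propyne, with C6 and C1 as its triple bond. The right side is one molecule, `COC[c:8]1[cH:2][c:5](=[O:3])[cH:1][c:6](C)[o:10]1`, a six-membered ring of C8, O10, C6, C1, C5 and C2. Two bonds are new: O10-C6 joins the ketone oxygen to the methyl-bearing alkyne carbon, and C5-C1 joins the central ketene carbon to the alkyne carbon with the hydrogen. No bond breaks as drawn. O10-C8 drops to a single bond, and C2-C5 drops to a single bond. C8-C2 rises to a double bond. C6-C1, triple on the left, is drawn double in the ring. A reaction energy is the difference between the separate, relaxed molecules of the two sides; the two levels differ in how the energy is computed, not in the structures: the geometries are those of B3LYP-D3(BJ)/def2-SVP; all energies are electronic energies in the gas phase. At B3LYP-D3(BJ)/def2-SVP this step's reaction energy is -59.6 kcal/mol; at B3LYP-D3(BJ)/def2-TZVP it is -52.7 kcal/mol: the reaction energy shifts by +6.9 kcal/mol. Over 277 counted steps of this class, the same change of level shifts the reaction energy by +7.7 kcal/mol in the median, by +7.0 kcal/mol to +8.8 kcal/mol in eight of ten; among those counted, this step lies under that span. On a further step of the class, the reaction energy at B3LYP-D3(BJ)/def2-TZVP is estimated as the one at B3LYP-D3(BJ)/def2-SVP plus 7.7 kcal/mol, with a margin of 1.1 kcal/mol, that span's farthest reach from its median; it is the shift's spread that the margin measures: how near either level comes to the true value is another matter. On this step: -59.6 kcal/mol plus 7.7 kcal/mol gives -51.9 kcal/mol, against -52.7 kcal/mol at B3LYP-D3(BJ)/def2-TZVP, 0.8 kcal/mol away, inside the margin; since the margin is the span's longer side, a step beyond the end nearer the median can still lie inside it.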